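The question set is how the reaction `C/[N+:6]([CH2-:8])=[CH:5]\[C:3](C)=O.c1coc(C[C:7]#[CH:4])n1>>C[N:6]1[CH2:8][C:7](Cc2ncco2)=[CH:4][C@H:5]1[C:3](C)=O` runs along its path, where its transition state lies and how high its barrier stands.

Two bonds must be made: C5-C4 and C8-C7. Each joins an atom of `[CH2-:8]/[N+:6](C)=[CH:5]/[C:3](C)=O` to an atom of `[CH:4]#[C:7]Cc1ncco1`, and no bond is drawn as breaking. In `[CH2-:8]/[N+:6](C)=[CH:5]/[C:3](C)=O` the chain runs from C8, a methylene end with a formal negative charge, through N6, which bears the formal positive charge and a methyl group, to C5. This C5 is doubly bonded to N6 and carries a hydrogen and the acetyl group, whose carbonyl carbon is C3. In `[CH:4]#[C:7]Cc1ncco1` the reacting unit is the triple bond C4-C7: C4 is its terminal carbon with one hydrogen, and C7 carries a methylene group linked to the oxazole ring.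

Each end of the three-atom unit C8, N6, C5 meets one end of that triple bond: C8 goes to C7, and C5 goes to C4. The product `C[C:3](=O)[C@@H:5]1[CH:4]=[C:7](Cc2ncco2)[CH2:8][N:6]1C` holds a five-membered ring with one nitrogen atom, and it carries no formal charges. That ring runs N6, C8, C7, C4, C5 and back to N6. C4-C7 is a double bond in it and C5-N6 has dropped to a single bond, while the acetyl group stays on C5, the methyl group on N6 and the oxazole-bearing methylene group on C7.

The step drawn here, read from left to right, is a 1,3-dipolar cycloaddition of an azomethine ylide to an alkyne.

Two matters stay open: the place of the transition state and the height of the barrier. Energies are given in electronic energy at B3LYP-D3(BJ)/def2-SVP in the gas phase and a barrier is counted from the complex of the two partners, unless something else is named. By bond order is meant the Wiberg bond order in the IAO basis.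

The pairs to watch are C5 with C4 and C8 with C7, and on the way from the reactant end the point at 3% of the stretch of the path in which the bonds change has an electronic energy at B3LYP-D3(BJ)/def2-SVP in the gas phase of 4.6 kcal/mol above the complex of the two partners, with 2.75 Å for C5-C4 (bond order 0.06), 2.77 Å for C8-C7 (0.06).

Where does the transition state lie that brings C5 to C4 and C8 to C7? The transition state comes at 34% of the stretch of the path in which the bonds change. The distances to read there are those of C5-C4 and C8-C7: the point at 34% of the stretch of the path in which the bonds change has an electronic energy at B3LYP-D3(BJ)/def2-SVP in the gas phase of 9.0 kcal/mol above the complex of the two partners, with 2.45 Å for C5-C4 (bond order 0.22), 2.32 Å for C8-C7 (0.27).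

The point at 34% of that stretch is not the path's end: its energy stands 64.1 kcal/mol above the minimum at the product end of the path. For the whole step the calculation finds a -55.1 kcal/mol reaction energy in electronic energy between the minima at the two ends of the path at B3LYP-D3(BJ)/def2-SVP in the gas phase.

How high is the barrier to joining C5 to C4 and C8 to C7? The calculation gives a barrier that comes to 9.0 kcal/mol in electronic energy above the complex of the two partners at B3LYP-D3(BJ)/def2-SVP in the gas phase, and beside it stands a barrier that comes to 11.0 kcal/mol in electronic energy above the complex of the two partners at ωB97M-V/def2-TZVP//B3LYP-D3(BJ)/def2-SVP in the gas phase.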